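The 2-furyl member: `COC(=O)C[C:8]#[N+:9][S-:3].c1coc([C:6]#[CH:2])c1>>COC(=O)C[c:8]1[n:9][s:3][c:6](-c2ccco2)[cH:2]1`. The 2-pyridyl member: `COC(=O)C[C:8]#[N+:9][S-:3].c1ccc([C:6]#[CH:2])nc1>>COC(=O)C[c:8]1[n:9][s:3][c:6](-c2ccccn2)[cH:2]1`. The two reactions shown share their class: either one, taken from left to right as drawn, is a 1,3-dipolar cycloaddition of a nitrile sulfide to an alkyne.

Both members start from one and the same nitrile sulfide, `COC(=O)C[C:8]#[N+:9][S-:3]`: a methyl ester group is joined through a methylene carbon to C8, and C8, N9 and S3 form a chain with a formal positive charge on N9 and a formal negative charge on S3. Its partner on the left-hand side is a terminal alkyne with hydrogen on C2 and the varied group on C6: `c1coc([C:6]#[CH:2])c1` in the 2-furyl member, `c1ccc([C:6]#[CH:2])nc1` in the 2-pyridyl member. The right-hand side of each reaction is one molecule with a new five-membered ring, an isothiazole. The ring atoms run C8, N9, S3, C6, C2. Two new bonds stand on the right-hand side: C8-C2 and S3-C6. Gone are the triple bonds C8-N9 and C2-C6: each of these atom pairs stays joined, as a ring bond, and the formal charges on N9 and S3 are gone as well. The one group that differs is the ring on C6: in the 2-furyl member a furan ring joined through the carbon next to its oxygen, in the 2-pyridyl member a pyridine ring joined through the carbon next to its nitrogen. On both sides of each reaction this group sits directly on C6, an atom whose bonds change.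

The four numbers rest on the structures optimised at B3LYP-D3(BJ)/def2-SVP; one definition serves both members: right-hand side less left-hand side, taken between the separate, relaxed molecules of the two sides; the four reaction energies are electronic energies, computed for the gas phase; two reaction energies within 1.0 kcal/mol of each other are too close to call; otherwise the more negative one is named as the lower. For the reaction energy at B3LYP-D3(BJ)/def2-SVP the calculation returns -85.9 kcal/mol for the 2-furyl member and -88.6 kcal/mol for the 2-pyridyl member: the 2-pyridyl member is lower in reaction energy by 2.7 kcal/mol. The 2-furyl member has a reaction energy of -90.8 kcal/mol at ωB97M-V/def2-TZVP, the 2-pyridyl member one of -92.9 kcal/mol, so that the 2-pyridyl member lies 2.1 kcal/mol lower. The 2-pyridyl member's reaction energy less the 2-furyl member's equals the energy of an exchange on paper, in which the 2-pyridyl member's reaction runs forwards and the 2-furyl member's backwards. From B3LYP-D3(BJ)/def2-SVP to ωB97M-V/def2-TZVP, -4.9 kcal/mol is the shift of the 2-furyl member's reaction energy and -4.3 kcal/mol that of the 2-pyridyl member's; the difference reads -2.7 kcal/mol at B3LYP-D3(BJ)/def2-SVP and -2.1 kcal/mol at ωB97M-V/def2-TZVP and so changes by 0.6 kcal/mol. The count for this class covers 363 pairs built from 281 reactions: one reaction energy shifts by 6.6 kcal/mol and a pair's difference by 0.5 kcal/mol (median sizes); in eight pairs out of ten the difference changes by 1.1 kcal/mol at most; a lower member is named at B3LYP-D3(BJ)/def2-SVP in 186 pairs; at ωB97M-V/def2-TZVP that member stays lower in 164, gives way in 6, and the call is too close in 16; this pair was itself counted. Looking ahead to the next pair of this class, no correction is applied: the difference at B3LYP-D3(BJ)/def2-SVP is taken over at ωB97M-V/def2-TZVP, and eight times out of ten that misses by 1.1 kcal/mol or less; in 164 of the 186 ranked pairs the lower member stays the same; the 0.5 kcal/mol of a difference compares with 6.6 kcal/mol for a reaction energy on its own: at least double; the accuracy of either level is not what these counts test. Carried over unchanged, this pair's difference would be off by 0.6 kcal/mol, within the 1.1 kcal/mol allowed; the 2-pyridyl member stays the lower member, at B3LYP-D3(BJ)/def2-SVP and at ωB97M-V/def2-TZVP.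

How often such an estimate holds was counted on some computed cases of the class; for further cases it may hold less often.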